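A: What the forecaster could see were the drawn structures, the bonds that change, the level and the medium. What it saw nothing of was any number of the calculation.

B: Then read the structures for me.

A: The reactant is `C/[C:3](=[N:6]/[CH:8]=[CH:1]\O)[CH2:7]C`. C7 is the methylene carbon of an ethyl group, and it is bonded to C3. C3 is double bonded to N6, N6 is bonded to C8, and C8 is double bonded to C1, which bears the hydroxyl group. The product is `C[C-:3]=[N+:6]=[CH:8][CH:1](O)[CH2:7]C`. There C7 is bonded to C1.

B: So which bonds change?

A: C7-C1 forms and C7-C3 breaks. In the drawn product C3 carries a formal negative charge and N6 a formal positive one. The reacting atoms C7, C3, N6, C8 and C1 form a ring of five atoms at the transition state.

B: What did the forecaster make of that?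

A: The forecaster reasoned that a saturated alkyl group shifting over a conjugated backbone would be electronically poor. It reasoned that C7 has neither a lone pair nor a pi system to support a bridged arrangement. It therefore expected a very high barrier.

B: And the look of the transition state?

A: The forecaster thought the charge-separated product should lie high above the reactant. It therefore expected a late transition state that should look like the product. The new bond to C1 should then be fairly advanced, and the old bond to C3 should be quite long.

B: Now the geometry at the saddle point.

A: The calculation gives lengths of 2.09 Å for C7-C1 and 2.27 Å for C7-C3 at the transition state.

B: How is the change in bonding counted?

A: A word on the scheme: the charges are IAO charges and the bond orders are of Wiberg's kind, in the IAO basis, at B3LYP-D3(BJ)/def2-SVP on the data set's geometries. On the forming bond, C7-C1 has made 50% of its change in bond order at the transition state. On the breaking bond, C7-C3 has made 61% of its change in bond order. The calculation also gives a synchronicity of 0.89 at the transition state.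

B: And the backbone?

A: The calculation gives a bond order of 1.30 for C1-C8 at the transition state and a bond order of 1.33 for C8-N6. The migrating carbon carries -0.31 e on C7.

B: Before any energy, the convention.

A: For the energies, the level is B3LYP-D3/TZVP in the gas phase and the energies are given in electronic energy, unless something else is named; a barrier is counted from the reactant as the data set optimised it on its own. The saddle point and the energies, at B3LYP-D3/TZVP, come from the RGD1 data set, which assigned the saddle point to this reaction with a trained classifier and reports no path followed from it at a DFT level; ours, on the data set's geometries, are the bond orders and charges, at B3LYP-D3(BJ)/def2-SVP.

B: How high is the climb?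

A: The calculation gives an 86.6 kcal/mol barrier in electronic energy at B3LYP-D3/TZVP in the gas phase (above the reactant as the data set optimised it on its own).

B: And the two sides against each other?

A: The calculation gives a reaction energy of 26.5 kcal/mol in electronic energy at B3LYP-D3/TZVP in the gas phase (between the molecules of the two sides, each as the data set optimised it on its own). For the way back it gives a 60.1 kcal/mol reverse barrier in electronic energy at B3LYP-D3/TZVP in the gas phase (above the product as the data set optimised it on its own).

B: Then item by item. The forming bond?

A: On C7-C1: the blind forecast of 2.10 Å for C7-C1 at the transition state came out 0.01 Å too long, which counts as a hit.

B: The breaking bond?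

A: On C7-C3: the forecast of 2.40 Å for C7-C3 came out 0.13 Å too long, which counts as a hit.

B: The position of the transition state?

A: On the position: the blind forecast that the transition state would be late does not hold: the transition state is central.

B: And the barrier?

A: On the barrier: the blind forecast of 55.0 kcal/mol for the barrier in electronic energy at B3LYP-D3/TZVP in the gas phase (above the reactant as the data set optimised it on its own) came out 31.6 kcal/mol too low.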